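The forecaster's first thought on seeing the structures went to the six-membered carbon ring of the ether and to what would become of it. The step as drawn is `COC(=O)[c:11]1[cH:10][cH:7][c:5]([O:4][CH2:9]/[CH:1]=[CH:3]/C)[cH:2][cH:6]1>>COC(=O)[C:11]1=[CH:10][C@@H:7]([C@H:3](C)[CH:1]=[CH2:9])[C:5](=[O:4])[CH:2]=[CH:6]1`. The step drawn here, read from left to right, is a Claisen-type [3,3]-sigmatropic rearrangement of an allyl vinyl or allyl aryl ether, sulfide or amine.

The drawing can be read atom by atom. The ether oxygen O4 stands on ring carbon C5, C7 is a ring neighbour of C5, and the ester group stands on C11, across the ring from C5. From O4 the chain runs through C9 and C1 to C3, and C3 bears a methyl group. One bond forms and one breaks: C7-C3 forms, O4-C9 breaks. In the product C5-O4 rises to a double bond and C7-C5 drops to a single bond. In the chain C9-C1 rises to a double bond and C1-C3 drops to a single bond.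

The forecaster reasoned that the benzene ring would have to be given up on the way to the dienone. It concluded that the barrier should stand above that of a simple aliphatic allyl vinyl ether. It thought the methyl group on C3 would push the barrier up slightly. It also reasoned that the ester group would make C7 a poorer nucleophile toward C3 and nudge the barrier up again. On the lengths, the forecaster argued that the developing carbonyl would favour breaking at the oxygen while loss of the ring would oppose bond making at C7. It expected O4-C9 to be stretched well toward rupture and C7-C3 to stay long. The forecaster concluded that with both bonds part-way through their change the transition state would stand in the central region of the path.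

For the energy of the climb, what follows is electronic energy at ωB97M-V/def2-TZVP on geometries from B3LYP-D3(BJ)/def2-SVP in the gas phase, with each barrier counted from the reactant at its lowest located minimum, wherever nothing else is named. The calculation gives a 40.1 kcal/mol barrier at ωB97M-V/def2-TZVP//B3LYP-D3(BJ)/def2-SVP in the gas phase, in electronic energy, above the reactant at its lowest located minimum. The blind forecast of 33.0 kcal/mol for the barrier in electronic energy above the reactant at its lowest located minimum at ωB97M-V/def2-TZVP//B3LYP-D3(BJ)/def2-SVP in the gas phase turned out 7.1 kcal/mol too low. For the overall step it places a 12.5 kcal/mol reaction energy at ωB97M-V/def2-TZVP//B3LYP-D3(BJ)/def2-SVP in the gas phase, in electronic energy, between the reactant and the product, each at its lowest located minimum.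

Now the geometry of the saddle point, where the ring of six atoms, C7, C5, O4, C9, C1 and C3, has the chair shape. The bond that breaks starts out as O4-C9 at 1.42 Å at the reactant end of the path and reaches O4-C9 at 2.23 Å at the transition state. The forecast of 1.95 Å for O4-C9 turned out 0.28 Å too short. The new bond is bound for C7-C3 at 1.58 Å at the product end of the path, and the optimised structure has C7-C3 at 2.24 Å at the transition state. The forecast of 2.25 Å for C7-C3 turned out 0.01 Å too long, which counts as a hit.

How far has each bond come? Here by bond order is meant the Wiberg bond order in the IAO basis, by charge the IAO charge, at B3LYP-D3(BJ)/def2-SVP. The two bonds drawn as changing carry a bond order of 0.35 for C7-C3 at the transition state and a bond order of 0.22 for O4-C9. Around the ring of six atoms the structure shows a bond order of 1.50 for C5-O4 and a bond order of 1.15 for C7-C5, and in the chain it shows a bond order of 1.58 for C9-C1 and a bond order of 1.36 for C1-C3. The oxygen carries -0.32 e on O4 at the reactant end of the path, and -0.45 e on O4 at the transition state. Along the path the bonds change in one stage, and along the path O4-C9 changes before C7-C3. At the transition state, O4-C9 is further along than C7-C3. In numbers, C7-C3 has covered 38% of the way to its product bond order at the transition state, and O4-C9 has covered 76% of the way to its product bond order. The two forming and breaking bonds have made 57% of their change in bond order on average, with a synchronicity of 0.67 at the transition state. The blind forecast that the transition state would be central holds: this is a central transition state.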